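`CO[C:5](=[CH2:1])[O:8][CH2:4][C:2](C(C)(C)C)=[CH2:3]`

Which bonds change when this molecule rearranges, and how high is the barrier?

Let us begin with the groups on the reacting atoms, since everything can be read from them. C5 carries a methoxy group, a double bond to the methylene end C1, and the oxygen O8. O8 links C5 to the methylene carbon C4. C4 is bonded to C2, and C2 carries a tert-butyl group and a double bond to the second methylene end, C3. C1 and C3 each bear two hydrogens and no other group. Go along the atoms in order and you get a chain of six: C1, C5, O8, C4, C2, C3. It has a double bond at each end and the O8-C4 bond in the middle.

Now set the two sides next to each other: `CO[C:5](=[CH2:1])[O:8][CH2:4][C:2](C(C)(C)C)=[CH2:3]>>CO[C:5]([CH2:1][CH2:3][C:2](C(C)(C)C)=[CH2:4])=[O:8]`. On the right, C1 and C3 are bonded to each other, so the two ends of the chain have met and C1-C3 forms. O8 has lost its link to C4, so O8-C4 breaks. Look next at the atoms around the oxygen. C5-O8 rises to a double bond, and C1-C5 drops to a single bond. C5 is now the carbonyl carbon of a methyl ester and keeps its methoxy group. The same thing happens at the other end of the chain: C4-C2 rises to a double bond, and C2-C3 drops to a single bond. C2 keeps its tert-butyl group and now carries the methylene C4 as its double-bonded end. That makes one bond formed, one broken and four changed in order, all in the same step. At the saddle point the six reacting atoms form a ring, and the shape of that ring is a boat.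

No structure was relaxed in a solvent: each number there rests on single points at the gas-phase geometries and is set against the gas phase; energies are electronic, at B3LYP-D3(BJ)/def2-SVP, the barrier counted from the minimum at the reactant end of the path; 0.5 kcal/mol or less counts as about the same. The calculation finds a barrier of 23.0 kcal/mol in the gas phase. Acetonitrile lowers the barrier by 0.8 kcal/mol in the conductor-like model and lowers it by 0.7 kcal/mol in SMD. Toluene lowers the barrier by 0.4 kcal/mol in the conductor-like model and lowers it by 0.6 kcal/mol in SMD: the first counts as about the same as in the gas phase. In the conductor-like model the barrier comes out about the same in acetonitrile and in toluene: 0.4 kcal/mol apart. Charges are IAO charges. The labelled atoms are the six of the chain as drawn, C1, C5, O8, C4, C2 and C3, and the bonds that change at them are C1-C3, O8-C4, C5-O8, C4-C2, C1-C5 and C2-C3. The labelled atoms bear about as much charge, whatever its sign, at the transition state as at the reactant end of the path. Take 100 steps computed alike whose labelled atoms bear about as much charge, signs aside, at the transition state: acetonitrile in the conductor-like model lowers the barrier in 51 of them, leaves it about the same in 33 and raises it in 16; this step is among the 51 with the lower barrier; in SMD acetonitrile lowers this step's barrier.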